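`C1CC1[N+:7](=[CH2:9])[O-:5].CN(C)C(=O)[C:6]#[N:1]`

Five atoms make up the ring in which the bonds change: C9, N7 and O5 from one molecule, C6 and N1 from the other. The reaction as drawn is `C1CC1[N+:7](=[CH2:9])[O-:5].CN(C)C(=O)[C:6]#[N:1]>>CN(C)C(=O)[C:6]1=[N:1][CH2:9][N:7](C2CC2)[O:5]1`. The step drawn here, read from left to right, is a 1,3-dipolar cycloaddition of a nitrone to a nitrile.

Start on the left. In the nitrone `[CH2:9]=[N+:7]([O-:5])C1CC1`, N7 carries a cyclopropyl group and the formal plus charge, C9 is a methylene end double-bonded to N7, and O5 sits on N7 with the formal minus charge. The nitrile `CN(C)C(=O)[C:6]#[N:1]` has C6 triple-bonded to N1, and C6 also carries the dimethylamide group.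

On the right stands `CN(C)C(=O)[C:6]1=[N:1][CH2:9][N:7](C2CC2)[O:5]1`, with a five-membered ring. Walk round that ring and you meet C6, N1, C9, N7 and O5, and back to C6. Both formal charges are gone, the cyclopropyl group still stands on N7, and the dimethylamide group still stands on C6. Two bonds form, C9-N1 and O5-C6. C9-N7 drops to a single bond. N1-C6 drops to a double bond. N7 stays joined to O5 on both sides of the arrow, and C9 stays joined to N7. C6 ends up joined to three atoms: N1, O5 and the carbonyl carbon of the dimethylamide group. N1, bare on the left except for C6, now has C9 as its second neighbour.

That much a drawing tells a chemist at the desk. The way from one side to the other takes a calculation. Throughout, energies are given in electronic energy at B3LYP-D3(BJ)/def2-SVP in the gas phase, unless something else is named, and a barrier is counted from the complex of the two partners. Bond orders are Wiberg bond orders in the IAO basis. Along the path the bonds change in one stage.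

Two distances are the ones to watch, C9 to N1 and O5 to C6. 4% into the stretch of the path in which the bonds change, the electronic energy at B3LYP-D3(BJ)/def2-SVP in the gas phase stands at 6.2 kcal/mol above the complex of the two partners; C9-N1 is 2.51 Å long (bond order 0.07), O5-C6 is 2.40 Å long (0.08).

Where does the transition state lie? The transition state lies at 53% of the stretch of the path in which the bonds change. How far have the bond changes come there? Judged by how far the bond changes have come at the transition state, 41% on average (under 40% early, over 60% late), the transition state is central; the per cent of the stretch says where it lies on the way, which is another measure. How high is the climb to it? The calculation gives a 19.1 kcal/mol barrier in electronic energy above the complex of the two partners at B3LYP-D3(BJ)/def2-SVP in the gas phase. Next to it stands a 20.7 kcal/mol barrier in electronic energy above the complex of the two partners at ωB97M-V/def2-TZVP//B3LYP-D3(BJ)/def2-SVP in the gas phase.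

Back to C9-N1 and O5-C6, now at the transition state. 53% into the stretch of the path in which the bonds change, the electronic energy at B3LYP-D3(BJ)/def2-SVP in the gas phase stands at 19.1 kcal/mol above the complex of the two partners; C9-N1 is 1.93 Å long (bond order 0.47), O5-C6 is 1.94 Å long (0.40). At 53% of that stretch the path is not yet at its end: the energy there lies 30.9 kcal/mol above the minimum at the product end of the path. The step as a whole comes to a -11.8 kcal/mol reaction energy in electronic energy between the minima at the two ends of the path at B3LYP-D3(BJ)/def2-SVP in the gas phase.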